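What exactly changes between the two sides of this step, atom by atom?

Start with the groups on the drawing. One molecule, `CC(=O)[C:7]#[N+:4][O-:8]`, carries an acetyl group on C7. C7 is triple-bonded to N4, which bears a positive formal charge and is bonded to O8, which bears a negative one. The other molecule, `C1CC1[C:5]#[CH:9]`, is a terminal alkyne: a cyclopropyl ring sits on C5, and C9, at the other end of the triple bond, carries one hydrogen. The right-hand side is a single molecule, `CC(=O)[c:7]1[n:4][o:8][c:5](C2CC2)[cH:9]1`. The step drawn here, read from left to right, is a 1,3-dipolar cycloaddition of a nitrile oxide to an alkyne.

The product is an isoxazole, a ring of five atoms. Two bonds form: C7-C9 joins the nitrile oxide carbon to the hydrogen-bearing alkyne carbon, and O8-C5 joins the oxygen to the alkyne carbon with the cyclopropyl ring. As drawn, C7-N4 is a triple bond on the left and a double bond on the right, and C9-C5 is likewise a triple bond on the left and a double bond on the right. The formal charges on N4 and O8 are absent from the product. In the ring, the acetyl group stands next to N4, the cyclopropyl ring stands next to O8, and C9 lies between the two substituted carbons.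

Reaction energies are differences between the separate, relaxed molecules of the two sides; the two levels differ in how the energy is computed, not in the structures: the geometries are those of B3LYP-D3(BJ)/def2-SVP; all energies are electronic energies in the gas phase. For this step the calculation gives a reaction energy of -86.6 kcal/mol at B3LYP-D3(BJ)/def2-SVP and of -80.5 kcal/mol at B3LYP-D3(BJ)/def2-TZVP: a shift of +6.1 kcal/mol. For this class (231 counted steps), the median shift is +6.5 kcal/mol, with eight of ten between +5.4 kcal/mol and +7.7 kcal/mol; this step is among those counted and lies inside that span. On a further step of the class, add 6.5 kcal/mol to the value at B3LYP-D3(BJ)/def2-SVP, and the result estimates that step's reaction energy at B3LYP-D3(BJ)/def2-TZVP; 1.2 kcal/mol is the margin, as far as that span reaches from the median; what the margin covers is the shift's spread among the counted steps, not the error of either level. This step by the rule: -86.6 kcal/mol plus 6.5 kcal/mol comes to -80.1 kcal/mol; the calculation at B3LYP-D3(BJ)/def2-TZVP has -80.5 kcal/mol; the difference, 0.4 kcal/mol, is inside the margin.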